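In `OC[c:4]1[n:8][n:3][cH:11][n:10][n:5]1.C[C:1]#[CH:7]>>C[C:1]1=[CH:7][C@:4]2(CO)[N:8]=[N:3][C@H:11]1[N:10]=[N:5]2` two bonds have to be made, C4-C7 and C11-C1, and none has to be broken outright. The step drawn here, read from left to right, is a Diels-Alder reaction of an azine with an alkyne.

What are the two molecules on the left? The azine is a six-membered ring of two carbons and four nitrogens, with the carbons opposite each other and the nitrogens in two adjacent pairs. Its C4 carries a hydroxymethyl group and its C11 a hydrogen. The alkyne is a chain of three carbons with its triple bond between C1 and C7: C1 carries a methyl group and C7 a hydrogen.

Which end of the alkyne joins which carbon of the ring? C7, the end with the hydrogen, bonds to C4, the carbon with the hydroxymethyl group. C1, the end with the methyl group, bonds to C11.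

What becomes of the other bonds at these atoms? C7-C1 drops to a double bond. In the ring, C4-N5, C4-N8, N3-C11 and N10-C11 each drop to a single bond, and N8-N3 and N5-N10 each rise to a double bond.

What stands on the right? The product is one bicyclic molecule with C4 and C11 as its bridgeheads, linked by three bridges of two atoms each. Both bridgeheads are drawn as stereocentres.

A single level serves throughout, B3LYP-D3(BJ)/def2-SVP in the gas phase, for geometries and harmonic frequencies too; a reaction energy here is the product side's energy less the reactant side's, taken between the separate, relaxed molecules of the two sides; the class is one in which two molecules become one; free energies are for ideal gases at 298.15 K, each species at 1 atm; the entropy term of a correction is minus that temperature times the change of entropy, so a loss of entropy gives it a plus sign. The electronic reaction energy of this step, -40.5 kcal/mol, becomes -23.7 kcal/mol in free energy: the correction amounts to +16.8 kcal/mol. +14.3 kcal/mol is the entropy term by itself: two freely moving molecules have become one, which trades translation and rotation for vibration; the remaining +2.5 kcal/mol of the correction comes from zero-point energy and thermal enthalpy.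

Leaving the class aside and counting all 30,148 computed steps in which two molecules become one, none larger than 28 non-hydrogen atoms, the middle one of the corrections is +18.1 kcal/mol; four in five stay between +16.0 kcal/mol and +19.8 kcal/mol; without a class to go by, the rule by the count of molecules gives the estimate: the electronic reaction energy plus 18.1 kcal/mol, with a margin of 2.1 kcal/mol. The margin is too narrow for some kinds of joining, though, whose correction is only about 15 kcal/mol. +17.7 kcal/mol is the median correction of 182 counted steps of this one class; four in five of them lie from +15.7 kcal/mol to +19.3 kcal/mol; this step's own correction lies inside that range. For a further step of the class: add 17.7 kcal/mol to its electronic reaction energy to obtain the one in free energy; margin 2.0 kcal/mol, and at least four in five of the counted corrections lie that near the median; the margins told here describe the correction's spread, not the reaction energy's accuracy.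

Here the rule by the count of molecules yields -22.4 kcal/mol and the calculation -23.7 kcal/mol: a gap of 1.3 kcal/mol, inside that rule's margin of 2.1 kcal/mol. The class's rule, worked likewise: -40.5 kcal/mol plus 17.7 kcal/mol gives -22.8 kcal/mol, and that lies 0.9 kcal/mol from the computed -23.7 kcal/mol, inside the class's margin of 2.0 kcal/mol; on this step the class's rule is the closer of the two.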